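`c1ccc([C@@H:3]([CH3:9])[O:1][CH:4]=[O:6])nc1`

At the reacting carbon C3 sit a pyridine ring, joined through the ring carbon next to the nitrogen, one hydrogen, the methyl carbon C9 and the ester oxygen O1, as drawn in `c1ccc([C@@H:3]([CH3:9])[O:1][CH:4]=[O:6])nc1>>c1ccc([CH:3]=[CH2:9])nc1.[O:1]=[CH:4][OH:6]`. As drawn, from left to right, this step is an ester pyrolysis (syn elimination of an acid from a carboxylic or carbonic ester).

The left side holds one molecule, a formate ester whose formyl carbon C4 bears one hydrogen, a double bond to O6 and a single bond to O1. C3 is a stereocentre in this reactant and is none in the product. The right side holds two molecules: a vinylpyridine, with C3 and C9 as its vinyl carbons, and formic acid, built from O1, C4, O6 and H9. The bond C3-O1 breaks, and O1 stays on C4. H9 passes from C9 to O6: H9-C9 breaks and the new bond H9-O6 forms. C9-C3 rises to a double bond, O1-C4 rises to a double bond, and C4-O6 drops to a single bond. In formic acid, O1 is the carbonyl oxygen and O6 the hydroxyl oxygen. C9, a methyl carbon on the left, is a methylene end on the right. The atoms C3, C9, H9, O6, C4 and O1 make up a ring of six atoms at the transition state.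

The comparison is of electronic energies in the gas phase; the geometries come from B3LYP-D3(BJ)/def2-SVP and stay the same at both levels; a reaction energy is the difference between the separate, relaxed molecules of the two sides. For this step the calculation gives a reaction energy of 19.4 kcal/mol at B3LYP-D3(BJ)/def2-SVP and of 18.0 kcal/mol at ωB97M-V/def2-TZVP; that is a shift of -1.4 kcal/mol. Over 220 counted steps of this class, shifts run from -3.3 kcal/mol to -0.9 kcal/mol in eight cases of ten, with a median of -2.0 kcal/mol; this step, one of those counted, lies inside that span. Given a further step of the class, its reaction energy at B3LYP-D3(BJ)/def2-SVP less 2.0 kcal/mol stands for the one at ωB97M-V/def2-TZVP; the margin is 1.3 kcal/mol (how far the span above reaches from its median); such a margin covers the move from one level to the other and says nothing of the error left at the second. For this step the rule yields 19.4 kcal/mol less 2.0 kcal/mol, that is 17.4 kcal/mol; the value computed at ωB97M-V/def2-TZVP is 18.0 kcal/mol, a gap of 0.6 kcal/mol, inside the margin.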